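Which bonds does this step make, and what stands at each atom that takes part?

Start with the drawing: `COC(=O)[C:1]#[N+:5][N-:7]C.CCCC[C:8]#[CH:9]>>CCCC[c:8]1[n:7](C)[n:5][c:1](C(=O)OC)[cH:9]1`. On the left stand two molecules. In `C[N-:7][N+:5]#[C:1]C(=O)OC`, C1 carries the methyl ester group and is triple-bonded to N5, which bears a formal positive charge; N5 is joined to N7, which bears a formal negative charge and a methyl group. In `[CH:9]#[C:8]CCCC`, a triple bond joins C8, which carries a butyl chain, to C9, which carries a hydrogen atom.

As drawn, from left to right, this step is a 1,3-dipolar cycloaddition of a nitrile imine to an alkyne.

On the right stands one molecule, the pyrazole `CCCC[c:8]1[cH:9][c:1](C(=O)OC)[n:5][n:7]1C`. Two bonds are new there: C1-C9 forms between the ester-bearing carbon and the terminal alkyne carbon, and N7-C8 forms between the methylated nitrogen and the butyl-bearing carbon. The ring has five atoms, in the sequence C1, N5, N7, C8, C9. Both drawn triple bonds are gone: C1 and N5 are ring neighbours in the product, as are C8 and C9. The formal charges on N5 and N7 are gone as well. The methyl group on N7 stands beside the butyl chain on C8, and the ester group on C1 stands beside the hydrogen-bearing C9.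

Both levels are run on one set of geometries, from B3LYP-D3(BJ)/def2-SVP; each reaction energy is taken between the separate, relaxed molecules of the two sides; all energies are electronic energies in the gas phase. This step's reaction energy reads -111.8 kcal/mol at M06-2X/def2-TZVP and -115.6 kcal/mol at ωB97M-V/def2-TZVP: the reaction energy shifts by -3.8 kcal/mol. For this class (384 counted steps), the same change of level shifts the reaction energy by -4.0 kcal/mol in the median, by -5.1 kcal/mol to -3.1 kcal/mol in eight of ten; among those counted, this step lies inside that span. On a further step of the class, take 4.0 kcal/mol off the value at M06-2X/def2-TZVP, and the result estimates that step's reaction energy at ωB97M-V/def2-TZVP, allowing 1.1 kcal/mol (how far that span reaches from its median); that margin is on the change of level alone. Applied to this step, the rule turns -111.8 kcal/mol into -115.8 kcal/mol (less 4.0 kcal/mol), against -115.6 kcal/mol at ωB97M-V/def2-TZVP, a gap of 0.2 kcal/mol, inside the margin.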